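`[CH2:2]=[N+:1]=[N-:7].CCO[C:8]#[CH:6]>>CCO[C:8]1=[CH:6][CH2:2][N:1]=[N:7]1`

`CC[CH:2]=[N+:1]=[N-:7].CCO[C:8]#[CH:6]>>CCO[C:8]1=[CH:6][C@H:2](CC)[N:1]=[N:7]1`

Read from left to right, both reactions drawn here are of one class: each is a 1,3-dipolar cycloaddition of a diazo compound to an alkyne.

One position separates the two reactions: C2, the carbon end of the diazo group, bears two hydrogens in the hydrogen member, and one hydrogen and an ethyl group in the ethyl member. The diazo compound is diazomethane in the hydrogen member and diazopropane in the ethyl member. In each, C2 is doubly bonded to N1, which carries a formal positive charge, and N1 is doubly bonded to the terminal N7, which carries a formal negative charge. Both members share one alkyne, ethoxyacetylene: C8 carries the ethoxy group through its oxygen, and C6 is the terminal carbon with its hydrogen. In both reactions two bonds form, C2-C6 and N7-C8, and no bond breaks outright. C2-N1 drops to a single bond, and C6-C8, drawn triple, drops to a double bond. The ethyl group sits directly on C2, an atom that gains a bond. Each product is a five-membered ring of C2, N1, N7, C8 and C6, with double bonds between N1 and N7 and between C6 and C8, and the ethoxy group on C8. C2 is the saturated ring atom, and in the product of the ethyl member it is a stereocentre, drawn with one configuration.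

Both members' barriers are counted from the separated molecules; gaps of 1.0 kcal/mol or less are left uncalled; both levels use one set of geometries, optimised at B3LYP-D3(BJ)/def2-SVP; the numbers compared are electronic energies in the gas phase. At B3LYP/def2-SVP the calculation gives 18.9 kcal/mol for the hydrogen member and 17.2 kcal/mol for the ethyl member: the ethyl member has the lower barrier, by 1.7 kcal/mol. The hydrogen member's barrier stands at 14.0 kcal/mol and the ethyl member's at 11.2 kcal/mol at B3LYP-D3(BJ)/def2-SVP, a gap of 2.8 kcal/mol with the ethyl member as the lower. From B3LYP/def2-SVP to B3LYP-D3(BJ)/def2-SVP the hydrogen member's barrier moves by -4.9 kcal/mol and the ethyl member's by -6.0 kcal/mol; the gap between the two, counted as the ethyl member's barrier less the hydrogen member's, changes from -1.7 kcal/mol to -2.8 kcal/mol, by 1.1 kcal/mol. For the 407 pairs counted in this class, which 380 reactions make up, 7.0 kcal/mol is the median size of a barrier's move and 0.7 kcal/mol that of a gap's; eight of ten gaps move by 1.7 kcal/mol or less; of the 283 pairs whose gap is called at B3LYP/def2-SVP, the order at B3LYP-D3(BJ)/def2-SVP is the same in 221, the reverse in 13 and too close to call in 49; the count takes in this pair too. Where a further pair of the class comes in, carry the gap over from B3LYP/def2-SVP to B3LYP-D3(BJ)/def2-SVP unchanged and allow 1.7 kcal/mol, which covers eight cases of ten; against a gap's 0.7 kcal/mol, a barrier's own median move is 7.0 kcal/mol: twice as much or more; how true either level is lies outside these numbers. This pair's gap moves by 1.1 kcal/mol, within the allowance of 1.7 kcal/mol; the order of the two holds, with the ethyl member the lower at B3LYP/def2-SVP as at B3LYP-D3(BJ)/def2-SVP.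

How often such an estimate holds was counted on some computed cases of the class; for further cases it may hold less often.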